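Student: How high is the barrier for folding this diaminopyrazole into its bicyclic isomer, and how do I get a number for it when I have no program at hand?

Tutor: What can be said about this barrier before anything is computed for this molecule? Begin with the drawings. The reactant is `N[c:1]1[cH:6][n:5][nH][c:3]1N`, a ring of five atoms that carries two amino groups, one on C1 and one on C3. The product is `N[C:1]1=[CH:6][N:5]2N[C@@:3]21N`. Follow the labels round the ring. C3 is bonded to C1, C1 to C6, and C6 to N5, while C3 and N5 are both bonded to the ring nitrogen that bears a hydrogen. In the product C3 and N5 are joined directly, so the new bond C3-N5 forms across the ring. It cuts the ring into a ring of three atoms and a ring of four atoms that meet along the new bond. No bond is marked as breaking; the molecule stays in one part and only its connections shift. The whole event reads `N[c:1]1[cH:6][n:5][nH][c:3]1N>>N[C:1]1=[CH:6][N:5]2N[C@@:3]21N`.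

With one new bond identified, you can ask which family of computed reactions this one belongs to.

The class is defined by the bonds that form and change their bond order (C3-N5 forms, and C3-C1 and C1-C6 and C6-N5 change their bond order), by one reactant molecule and by the RGD1 data set, computed anew at B3LYP-D3(BJ)/def2-SVP; nothing else is shared by rule. The numbers of the class are counted over the 43 reactions of this class from the RGD1 data set that we have computed anew, each with a path of our own that joins its two ends.

Before I quote energies, a word on convention: the level is ωB97M-V/def2-TZVP//B3LYP-D3(BJ)/def2-SVP in the gas phase and the energies are given in electronic energy, unless something else is named; a barrier is counted from the minimum at the reactant end of the path. Where does the middle of the class lie? The anchor is a median barrier of the class of 95.5 kcal/mol in electronic energy above the minimum at the reactant end of the path. How wide is the spread around it? At one end stands a 10th-percentile barrier of the class of 81.3 kcal/mol, and at the other a 90th-percentile barrier of the class of 104.3 kcal/mol. These three numbers describe a distribution; they are not this reaction's barrier.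

What does the card then say for our molecule? Here the class card's estimate of 95.5 kcal/mol for the barrier in electronic energy above the minimum at the reactant end of the path at ωB97M-V/def2-TZVP//B3LYP-D3(BJ)/def2-SVP in the gas phase, made without this reaction, came out 4.6 kcal/mol too high. How good is this way of estimating across the class? The test of the card on itself returns a mean absolute error of 6.6 kcal/mol for the card's own estimate of the barrier in electronic energy (the median of the other members), each member left out in turn, and for 23% of the members the left-out estimate lies within two kcal/mol of the calculated barrier.

Now to the molecule's own energies. The calculation finds a barrier of 90.9 kcal/mol in electronic energy above the minimum at the reactant end of the path at ωB97M-V/def2-TZVP//B3LYP-D3(BJ)/def2-SVP in the gas phase. What lies on the other side of the saddle point? The product end comes with a reaction energy of 72.4 kcal/mol in electronic energy between the minima at the two ends of the path at ωB97M-V/def2-TZVP//B3LYP-D3(BJ)/def2-SVP in the gas phase. On where the saddle point lies along the path, this is an early transition state.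

Last, the geometry. How close have C3 and N5 come at the top of the path? There C3, N5 and the spectator ring NH form a ring of three atoms, closed by C3-N5; the same bond closes the larger ring of the reacting atoms C3, C1, C6 and N5. The class shows a median C3-N5 length of 1.88 Å at the transition states of the class and a 90th-percentile C3-N5 length of 1.91 Å. For this molecule, the class card's estimate of 1.88 Å for C3-N5 at the transition state, made without this reaction, came out 0.02 Å too long. The optimised saddle point itself has a C3-N5 distance of 1.86 Å at the transition state.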